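Let me read the drawing: `COC(=O)[C:5](C#N)=[N+:2]=[N-:8].CC[CH:7]=[S:6]>>CC[C@@H:7]1[N:8]=[N:2][C@@:5](C#N)(C(=O)OC)[S:6]1`. C5 carries an ester group and a cyano group, and a double bond joins it to N2. N2 bears a formal plus charge, and the terminal N8 bears a formal minus charge. C7 carries an ethyl group and one hydrogen, and a double bond joins it to S6. Two bonds form, C5-S6 and N8-C7, so a ring of five atoms closes. C5-N2 drops to a single bond. S6-C7 drops to a single bond.

The step drawn here, read from left to right, is a 1,3-dipolar cycloaddition of a diazo compound to a thiocarbonyl group.

I want one thing now: the height of this step. But which number is the height? How far apart do the kinds of energy put it? How far do other levels move it on the same geometries? And where does the path end?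

I fix my convention before I quote anything: here the level is ωB97M-V/def2-TZVP//B3LYP-D3(BJ)/def2-SVP in the gas phase, energies are told in electronic energy and a barrier is measured from the separated molecules, save where something else is named. The calculation gives a barrier of 12.2 kcal/mol above the separated molecules, in electronic energy at ωB97M-V/def2-TZVP//B3LYP-D3(BJ)/def2-SVP in the gas phase. That is my starting number, and I move on from it one term at a time.

Zero-point energy is the vibrational energy that a molecule keeps even in its ground state. With that term included, I take a barrier of 13.4 kcal/mol above the separated molecules, in electronic energy with zero-point energy at ωB97M-V/def2-TZVP//B3LYP-D3(BJ)/def2-SVP in the gas phase. Enthalpy is next, and the computed step has a barrier of 12.9 kcal/mol above the separated molecules, in enthalpy at ωB97M-V/def2-TZVP//B3LYP-D3(BJ)/def2-SVP in the gas phase. Now free energy, and I write down a barrier of 26.2 kcal/mol above the separated molecules, in free energy (harmonic, 1 atm) at ωB97M-V/def2-TZVP//B3LYP-D3(BJ)/def2-SVP in the gas phase. The treatment of the low modes comes next, and I note a barrier of 27.1 kcal/mol above the separated molecules, in free energy (low modes after Grimme, 1 atm) at ωB97M-V/def2-TZVP//B3LYP-D3(BJ)/def2-SVP in the gas phase. The standard state is my final switch, and I apply it to both treatments. The harmonic one comes to a barrier of 24.3 kcal/mol above the separated molecules, in free energy (harmonic, 1 M) at ωB97M-V/def2-TZVP//B3LYP-D3(BJ)/def2-SVP in the gas phase. The other comes to a barrier of 25.2 kcal/mol above the separated molecules, in free energy (low modes after Grimme, 1 M) at ωB97M-V/def2-TZVP//B3LYP-D3(BJ)/def2-SVP in the gas phase.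

I am done with kinds of energy. Now I hold the geometries still and change the level. One set of structures, the saddle point and the minima on both sides as optimised at B3LYP-D3(BJ)/def2-SVP, gives a barrier in electronic energy above the separated molecules in the gas phase of 7.2 kcal/mol at B3LYP-D3(BJ)/def2-SVP, 15.5 kcal/mol at B3LYP/6-31G(d), 10.5 kcal/mol at B3LYP-D3(BJ)/def2-TZVP, 9.2 kcal/mol at PBE0-D3(BJ)/def2-TZVP and 12.2 kcal/mol at ωB97M-V/def2-TZVP.

I measure each shift against the level of the geometries themselves. Take the three in turn. From B3LYP-D3(BJ)/def2-SVP to B3LYP/6-31G(d)//B3LYP-D3(BJ)/def2-SVP the barrier, counted from the separated molecules, rises by 8.3 kcal/mol; both barriers are in electronic energy in the gas phase. Next, from B3LYP-D3(BJ)/def2-SVP to B3LYP-D3(BJ)/def2-TZVP//B3LYP-D3(BJ)/def2-SVP the barrier, counted from the separated molecules, rises by 3.3 kcal/mol; both barriers are in electronic energy in the gas phase. Then, from B3LYP-D3(BJ)/def2-SVP to PBE0-D3(BJ)/def2-TZVP//B3LYP-D3(BJ)/def2-SVP the barrier, counted from the separated molecules, rises by 2.0 kcal/mol; both barriers are in electronic energy in the gas phase.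

Final question: where does the step lead? The path shows a -11.5 kcal/mol reaction energy between the minima at the two ends of the path, in electronic energy at B3LYP-D3(BJ)/def2-SVP in the gas phase. The path also shows a -19.3 kcal/mol reaction energy between the minima at the two ends of the path, in electronic energy at ωB97M-V/def2-TZVP//B3LYP-D3(BJ)/def2-SVP in the gas phase.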